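The bonds to be made and broken stand in the labelled reaction `CC(C)[C@H:4](CC#N)[C:8](=O)[CH:3]=[N+:2]=[N-:1]>>CC(C)[C@H:4](CC#N)[CH:3]=[C:8]=O.[N:2]#[N:1]`: C4-C3 forms, C4-C8 breaks and C3-N2 breaks. As drawn, from left to right, this step is a Wolff rearrangement. The left side is one molecule, the diazo ketone `CC(C)[C@H:4](CC#N)[C:8](=O)[CH:3]=[N+:2]=[N-:1]`. Its carbonyl carbon C8 stands between the stereocentre C4 and the diazo carbon C3, and C3, which bears one hydrogen, is joined to the chain of two nitrogen atoms, N2 and N1. The drawing puts a formal positive charge on N2 and a formal negative charge on N1. C4 carries an isopropyl group and a cyanomethyl group. The right side holds two molecules, the ketene `CC(C)[C@H:4](CC#N)[CH:3]=[C:8]=O` and dinitrogen `[N:2]#[N:1]`. The new bond joins the stereocentre directly to the diazo carbon of the left side, and N2 and N1 end as a separate molecule. C8-C3 rises to a double bond, and C8 becomes the central atom of the ketene unit, doubly bonded to C3 and to its oxygen. N2-N1, drawn as a double bond on the left, is the triple bond of dinitrogen on the right. Both molecules of the product side are drawn neutral, with no formal charge on any atom. Geometries, harmonic frequencies and energies are all computed at B3LYP-D3(BJ)/def2-SVP in the gas phase; the class is one in which one molecule becomes two; each reaction energy is the difference between the separate, relaxed molecules of the two sides: what the product side has, less what the reactant side has; 298.15 K, every species an ideal gas at 1 atm. The electronic reaction energy of this step, -21.7 kcal/mol, becomes -34.0 kcal/mol in free energy: the correction amounts to -12.3 kcal/mol. One molecule ends as two, so vibration has turned into free motion: the entropy term alone comes to -10.4 kcal/mol; the rest of the correction, -1.9 kcal/mol, is zero-point energy and thermal enthalpy. Taking every class together, over 8,144 computed steps in which one molecule becomes two, none larger than 24 non-hydrogen atoms, the corrections have their median at -15.1 kcal/mol; -17.1 kcal/mol to -13.3 kcal/mol holds four in five; for a step whose class is not counted, that gives: electronic reaction energy less 15.1 kcal/mol, margin 2.0 kcal/mol. That margin comes from the steps counted, most of which lose a small molecule, and does not hold for every class: many steps that split a molecule take off about 18 kcal/mol. In this class by itself 110 steps are counted: a median correction of -12.7 kcal/mol, with four in five from -13.3 kcal/mol to -12.1 kcal/mol; the step told here stands inside that range. To estimate the reaction energy in free energy of a further step of this class, take 12.7 kcal/mol off its electronic reaction energy and allow 0.6 kcal/mol, that range's farthest reach from its median; the two margins come from how far the corrections scatter; the error of the level itself is in neither. For this step the coarser estimate is -36.8 kcal/mol, the computed value -34.0 kcal/mol: 2.8 kcal/mol away, outside the coarser rule's margin of 2.0 kcal/mol. With the class known, -21.7 kcal/mol less 12.7 kcal/mol comes to -34.4 kcal/mol, which leaves 0.4 kcal/mol to the computed -34.0 kcal/mol, inside the class's margin of 0.6 kcal/mol; the nearer estimate is the class's. With the geometries unchanged, a better level, ωB97M-V/def2-TZVP, gives this step an electronic reaction energy of -32.2 kcal/mol.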